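Student: How does the ethyl group get from the carbonyl carbon to the enamine carbon in `C[CH2:5][C:6](=O)/[C:3](N)=[CH:8]/N>>C[CH2:5][C@H:8](N)[C:3](N)=[C:6]=O`, and how high is the climb?

Tutor: Let us read the drawing of the reactant `C[CH2:5][C:6](=O)/[C:3](N)=[CH:8]/N` to begin with. C5 is the methylene carbon of an ethyl group and is bonded to C6, the carbonyl carbon. C6 is bonded to C3, which bears an amino group and holds a double bond to C8. C8 bears one hydrogen and a second amino group. In the product `C[CH2:5][C@H:8](N)[C:3](N)=[C:6]=O` C5 sits on C8, which has become a stereocentre with four single bonds, while C6 keeps its oxygen and is doubly bonded to C3.

Two bonds are therefore exchanged. C5-C8 forms and C5-C6 breaks. In the drawing C6-C3 rises to a double bond and C3-C8 drops to a single bond. The reacting atoms C5, C6, C3 and C8 make a ring of four atoms at the saddle point, and no hydrogen changes place.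

What would one expect from the structures alone? The forecaster reasoned that a saturated carbon has no lone pair to bridge with, so that both partial bonds should be long. The forecaster held that the two amino groups would soften the build-up of charge somewhat. It reasoned that the product should lie above the reactant, since a ketene was thought to be a poorer home for the oxygen than a conjugated ketone. The forecaster concluded that the saddle point should therefore lean toward the product side, with the breaking bond expected to be further along than the forming one. For the barrier it expected a demanding step for a carbon shift of this kind.

Now the geometry of the saddle point. In the calculation, C5-C8 at the transition state, 2.18 Å, is longer than C5-C6, 2.12 Å. For the forming bond, the blind forecast of 2.28 Å for C5-C8 at the transition state came out 0.10 Å too long, which counts as a hit. For the breaking bond, the forecast of 2.20 Å for C5-C6 came out 0.08 Å too long, which counts as a hit.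

How far has each bond come? A word on the measure: bond orders are Wiberg bond orders in the IAO basis and charges are IAO charges, at B3LYP-D3(BJ)/def2-SVP on the data set's geometries. The calculation finds a C5-C8 bond order of 0.39 at the transition state and a C5-C6 bond order of 0.36. The ring's other two bonds show a C6-C3 bond order of 1.47 and a C3-C8 bond order of 1.09. In shares of the change, C5-C8 has made 39% of its change in bond order, and C5-C6 has made 63% of its change in bond order. The blind forecast that C5-C6 would be further along than C5-C8 at the transition state has the numbers leaning in its favour: they put C5-C6 ahead, though not by enough on every measure for a firm call. On average, the two forming and breaking bonds have made 51% of their change in bond order on average at the transition state, and the transition state is central.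

Where does the charge sit on the migrating carbon and its two partners? The calculation puts C5 with a charge of -0.38 e at the transition state, C6 with a charge of 0.34 e and C8 with a charge of 0.09 e.

Only now the energies, and their convention: barriers are counted from the reactant as the data set optimised it on its own; unless something else is named they are given in electronic energy, in the gas phase, at B3LYP-D3/TZVP. The energies are the RGD1 data set's own, at B3LYP-D3/TZVP; the set assigned the saddle point to this reaction with a trained classifier and reports no path followed from it at a DFT level; bond orders and charges are ours, at B3LYP-D3(BJ)/def2-SVP on the data set's geometries. For the forward step the calculation gives a barrier of 75.1 kcal/mol in electronic energy at B3LYP-D3/TZVP in the gas phase (above the reactant as the data set optimised it on its own). Set against that, the blind forecast of 52.0 kcal/mol for the barrier in electronic energy at B3LYP-D3/TZVP in the gas phase (above the reactant as the data set optimised it on its own) came out 23.1 kcal/mol too low. Comparing the two sides, the calculation gives a reaction energy of 24.8 kcal/mol in electronic energy at B3LYP-D3/TZVP in the gas phase (between the molecules of the two sides, each as the data set optimised it on its own). For the way back it gives a 50.3 kcal/mol reverse barrier in electronic energy at B3LYP-D3/TZVP in the gas phase (above the product as the data set optimised it on its own).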